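`Fc1ccc([N:3]=[N+:4]=[N-:6])cc1.NC(=O)[CH:9]=[CH2:8]`

The question is which bonds this step changes, between which labelled atoms, and where the step stands in its class.

On the azide, the nitrogen N3 carries a para-fluorophenyl ring; on the alkene, C9 carries an amide group and one hydrogen, and its neighbour C8 is a methylene end, as the reaction shows: `Fc1ccc([N:3]=[N+:4]=[N-:6])cc1.NC(=O)[CH:9]=[CH2:8]>>NC(=O)[C@H:9]1[N:3](c2ccc(F)cc2)[N:4]=[N:6][CH2:8]1`.

As drawn, from left to right, this step is a 1,3-dipolar cycloaddition of an azide to an alkene.

The left side holds two molecules. The aryl azide `[N-:6]=[N+:4]=[N:3]c1ccc(F)cc1` has a chain of three nitrogens, N3, N4 and N6, with a formal positive charge on N4 and a formal negative charge on the outer nitrogen N6. The second molecule, `[CH2:8]=[CH:9]C(N)=O`, is acrylamide, whose double bond C9-C8 stands directly on the carbonyl carbon of the amide.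

The right side holds one molecule, the triazoline `NC(=O)[C@@H:9]1[CH2:8][N:6]=[N:4][N:3]1c1ccc(F)cc1`, a ring of five atoms running N3, N4, N6, C8, C9. Two bonds are new: N3-C9 joins the nitrogen bearing the aryl ring to the carbon bearing the amide, and N6-C8 joins the outer nitrogen to the methylene carbon. No atom pair loses its bond outright. C9-C8 drops to a single bond, and N3-N4 drops to a single bond, which makes the link between N4 and N6 the one double bond of the ring. The formal charges of the azide are gone, and the product is drawn neutral at every atom. N3 in the product bears three substituents: the aryl ring, N4 and C9. C9 bears four different substituents, hydrogen, the amide group, N3 and C8, and is drawn with one defined configuration.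

All energies are electronic energies in the gas phase; the two levels differ in how the energy is computed, not in the structures: the geometries are those of B3LYP-D3(BJ)/def2-SVP; each reaction energy is taken between the separate, relaxed molecules of the two sides.

At B3LYP-D3(BJ)/def2-SVP this step's reaction energy is -28.6 kcal/mol; at B3LYP-D3(BJ)/def2-TZVP it is -21.9 kcal/mol; that is a shift of +6.7 kcal/mol.

Within the class, over 636 counted steps, the same change of level shifts the reaction energy by +6.8 kcal/mol in the median, by +6.1 kcal/mol to +8.1 kcal/mol in eight of ten; this step, one of those counted, lies inside that span.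

On a further step of the class, add 6.8 kcal/mol to its reaction energy at B3LYP-D3(BJ)/def2-SVP to estimate the one at B3LYP-D3(BJ)/def2-TZVP, allowing 1.3 kcal/mol (how far that span reaches from its median); what the margin covers is the shift's spread among the counted steps, not the error of either level.

For this step the rule yields -28.6 kcal/mol plus 6.8 kcal/mol, that is -21.8 kcal/mol; the value computed at B3LYP-D3(BJ)/def2-TZVP is -21.9 kcal/mol; the difference, 0.1 kcal/mol, is inside the margin.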